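`C[C:8](O)=[O:5].C[N:9](N)[C:7](=O)O`

Four atoms, C8, O5, C7 and N9, make up the ring of reacting atoms at the saddle point. The step brings two molecules into contact, `C[C:8](O)=[O:5]` and `C[N:9](N)[C:7](=O)O`, and gives one product, `C[C:8](O)([O:5][C:7](=O)O)[N:9](C)N`. In the acid, C8 carries a methyl group, a hydroxyl group and the doubly bonded O5. In the partner, N9 carries a methyl group, an amino group and the carboxyl carbon C7. Reading the product against these two structures gives the bond changes. N9-C8 forms. C7-O5 forms. N9-C7 breaks. C8-O5 drops to a single bond. The carboxyl group thus leaves nitrogen for oxygen, while nitrogen takes its place on the former carbonyl carbon, which ends with four single bonds.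

The saddle point and the minima on both sides were optimised at B3LYP-D3(BJ)/def2-SVP in the gas phase; every other level named below is a single point on those geometries. How high is the barrier for exchanging bonds within this ring? What do the other levels give for the same climb? What share of the number belongs to the dispersion term?

A convention comes before any energy: unless something else is named, an energy here is an electronic energy at B3LYP-D3(BJ)/def2-SVP in the gas phase, and a barrier is counted from the separated molecules. The optimisation's own level yields a barrier of 40.5 kcal/mol in electronic energy above the separated molecules at B3LYP-D3(BJ)/def2-SVP in the gas phase. With the dispersion term left out, the calculation finds a barrier of 48.1 kcal/mol in electronic energy above the separated molecules at B3LYP/def2-SVP//B3LYP-D3(BJ)/def2-SVP in the gas phase. The third level returns a barrier of 40.7 kcal/mol in electronic energy above the separated molecules at ωB97M-V/def2-TZVP//B3LYP-D3(BJ)/def2-SVP in the gas phase.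

As for the dispersion term, at B3LYP-D3(BJ)/def2-SVP, in electronic energy, the D3(BJ) dispersion term lowers the barrier, counted from the separated molecules, by 7.6 kcal/mol. Then the shift of the remaining level: set against B3LYP-D3(BJ)/def2-SVP, ωB97M-V/def2-TZVP//B3LYP-D3(BJ)/def2-SVP moves the barrier, counted from the separated molecules, by 0.2 kcal/mol, which counts as about the same, both in electronic energy in the gas phase.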